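In `O[CH:3]=[CH2:8]` the carbon C3 carries a hydroxyl group and is drawn with a double bond to the methylene end C8. In `C=[CH:6][NH:4]C` the nitrogen N4 bears a methyl group and a hydrogen and is bonded to C6, the inner carbon of a vinyl group. The product `C=[CH:6][CH2:8][C@H:3](O)[NH:4]C` has N4 on C3 and C6 on C8. Reading from one side to the other, N4-C3 forms, C6-C8 forms, N4-C6 breaks, and C3-C8 drops to a single bond. The hydroxyl group stays on C3, the methyl group stays on N4, and the vinyl group keeps its double bond as drawn. In effect the enol carbons C3 and C8 are set between N4 and C6. At the saddle point the reacting atoms C3, N4, C6 and C8 form a ring of four atoms. The saddle point and the minima on both sides of it were optimised at B3LYP-D3(BJ)/def2-SVP in the gas phase; every other level enters as a single point on those geometries. Two questions are open. By how much does the barrier of this step differ when the energy is evaluated at each of the other two levels? And how high is the barrier itself at each level? A convention comes before any energy: unless something else is named, an energy here is an electronic energy at B3LYP-D3(BJ)/def2-SVP in the gas phase, and a barrier is counted from the separated molecules. For this saddle point, going from B3LYP-D3(BJ)/def2-SVP to B3LYP/def2-SVP//B3LYP-D3(BJ)/def2-SVP, in electronic energy in the gas phase, raises the barrier, counted from the separated molecules, by 6.4 kcal/mol. As for the remaining level, going from B3LYP-D3(BJ)/def2-SVP to M06-2X/def2-TZVP//B3LYP-D3(BJ)/def2-SVP, in electronic energy in the gas phase, moves the barrier, counted from the separated molecules, by 0.3 kcal/mol, which counts as about the same. The barriers themselves come next, starting with the geometry's own level, where the calculation gives a barrier in electronic energy above the separated molecules at B3LYP-D3(BJ)/def2-SVP in the gas phase that comes to 58.2 kcal/mol. The single points at the second level yield a barrier in electronic energy above the separated molecules at B3LYP/def2-SVP//B3LYP-D3(BJ)/def2-SVP in the gas phase that comes to 64.6 kcal/mol. The single points at the third level yield a barrier in electronic energy above the separated molecules at M06-2X/def2-TZVP//B3LYP-D3(BJ)/def2-SVP in the gas phase that comes to 58.5 kcal/mol.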